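Question: which bonds change in the step `C[C:4](O)([OH:3])[CH:2](O)O.[H]/[N:7]=[CH:6]\C>>C[C:4](O)=[O:3].C[CH:6]([NH2:7])[CH:2](O)O`, at which atoms, and what barrier does the step carry?

The ring of atoms in which the bonds change stands at the saddle point and consists of six atoms: C2, C4, O3, H3, N7 and C6. The steps classed with this one are steps that start from two molecules, taken from a public data set and computed anew; they share one pattern of bonds with it: a carbon-carbon bond forms, a hydrogen-nitrogen bond forms, a carbon-carbon bond breaks, a hydrogen-oxygen bond breaks, a carbon-oxygen single bond becomes a double bond and a carbon-nitrogen double bond becomes a single bond. Of a structure only the changing bonds, and which of them have an atom in common, decide on membership; 10 non-hydrogen atoms is the largest member's size.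

The first reactant, `C[C:4](O)([OH:3])[CH:2](O)O`, is a chain of three carbons with four hydroxy groups. Its middle carbon, C4, bears the methyl group, a hydroxy group, the hydroxy group made of O3 and H3, and the bond to C2. Its end carbon, C2, bears one hydrogen and two hydroxy groups. Each carbon of the C2-C4 bond carries two oxygens. The second reactant, `[H]/[N:7]=[CH:6]\C`, is the imine of acetaldehyde. Its carbon C6 bears a methyl group and one hydrogen, and its nitrogen N7, double-bonded to C6, bears one hydrogen. Neither molecule carries a formal charge.

Between these two molecules C2-C4 breaks and C2-C6 forms, which hands the carbon C2 from C4 to C6. H3-O3 breaks and N7-H3 forms, which moves H3 from the oxygen O3 to the nitrogen N7. C4-O3 rises to a double bond, and C6-N7 drops to a single bond. The products are the acid `C[C:4](=[O:3])O`, acetic acid, whose C4 now bears the methyl group, a hydroxy group and the double-bonded O3, and `C[CH:6]([NH2:7])[CH:2](O)O`, whose new carbon-carbon bond joins C6 to C2. In this amine C6 bears a methyl group, one hydrogen, the nitrogen and C2, and N7 is an amino nitrogen with two hydrogens, one of them the former H3.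

In this class two molecules meet at the saddle point; level, geometries and harmonic frequencies: B3LYP-D3(BJ)/def2-SVP; ideal gases, 298.15 K, 1 atm each; barriers count from the separated molecules. To reach a free energy of activation the electronic barrier is corrected for zero-point energy, for thermal enthalpy and, through minus the temperature times its change, for entropy. In free energy the barrier of this step reads 60.7 kcal/mol, in electronic energy 49.6 kcal/mol: they differ by the correction, +11.1 kcal/mol. The entropy term alone comes to +12.1 kcal/mol: at the saddle point two molecules move as one unit, and free motion has turned into vibration. In the 129 steps counted for this class the median correction is +11.1 kcal/mol, four in five from +9.9 kcal/mol to +12.4 kcal/mol; this step's correction lies inside that range. For a further step of the class: its electronic barrier plus 11.1 kcal/mol, margin 1.3 kcal/mol: enough in at least four of five counted steps. Here: 49.6 kcal/mol plus 11.1 kcal/mol makes 60.7 kcal/mol, against 60.7 kcal/mol computed: 0.0 kcal/mol apart, inside the margin. This step's electronic barrier is better taken from ωB97M-V/def2-TZVP, which on the same geometries gives 62.5 kcal/mol.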